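`COC[C@H:5]([CH:7]=[CH2:3])[O:2][C:1]#[N:9]>>COC/[CH:5]=[CH:7]/[CH2:3][N:9]=[C:1]=[O:2]`

`FC(F)(F)[C@@H:5]([CH:7]=[CH2:3])[O:2][C:1]#[N:9]>>FC(F)(F)/[CH:5]=[CH:7]/[CH2:3][N:9]=[C:1]=[O:2]`

Each of the two reactions drawn here, read from left to right, is a [3,3]-sigmatropic rearrangement of an allylic cyanate or thiocyanate to an isocyanate or isothiocyanate.

The single change: C5 carries a methoxymethyl group in the methoxymethyl member and a trifluoromethyl group in the trifluoromethyl member. Each reactant has C5 as a stereocentre with one hydrogen, the changed group, the vinyl unit (C7 doubly bonded to the terminal methylene carbon C3) and the oxygen O2. O2 is bonded to C1, and C1 is triple-bonded to N9. Same bookkeeping for both members: a new bond forms between N9 and C3, and O2-C5 breaks. C1-O2 rises to a double bond, C5-C7 rises to a double bond, C7-C3 drops to a single bond, and N9-C1 drops from a triple to a double bond. C1, O2, C5, C7, C3 and N9 make up the ring of six atoms at the transition state. Note on position: the changed group is bonded directly to C5, the ring atom that loses its bond to O2. The attached atom is a methylene carbon leading on to the ether oxygen in one member, and a carbon bearing three fluorines in the other. Each product is an allylic isocyanate, with N9 on C3 and the double bond between C5 and C7 drawn trans, the changed group still on C5.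

The two barriers have the same kind of zero: the reactant at its lowest located minimum; at 1.0 kcal/mol or less a gap counts as too close to call; each structure is the one optimised at B3LYP-D3(BJ)/def2-SVP, whatever the level of its energy; all barriers here are electronic energies in the gas phase.

The barriers at M06-2X/def2-TZVP are 20.3 kcal/mol for the methoxymethyl member and 22.4 kcal/mol for the trifluoromethyl member; the gap is 2.1 kcal/mol, and the lower barrier is the methoxymethyl member's.

The methoxymethyl member comes to a barrier of 18.0 kcal/mol at ωB97M-V/def2-TZVP, the trifluoromethyl member to one of 20.0 kcal/mol: the methoxymethyl member has the lower barrier, by 2.0 kcal/mol.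

With the change of level the methoxymethyl member's barrier moves by -2.3 kcal/mol and the trifluoromethyl member's by -2.4 kcal/mol; the gap, the trifluoromethyl member's barrier less the methoxymethyl member's, goes from +2.1 kcal/mol to +2.0 kcal/mol: a move of 0.1 kcal/mol.

For the 206 pairs counted in this class, which 148 reactions make up, barriers move by 2.4 kcal/mol in the median, gaps by 0.2 kcal/mol, each taken without its sign; in eight of ten pairs the gap moves by 0.3 kcal/mol at most; among the 139 pairs with a called gap at M06-2X/def2-TZVP the order is the same at ωB97M-V/def2-TZVP for 134, the other way round for none and too close to call for 5; this pair is one of those counted.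

Should a further pair of this class come up, the estimate of the gap at ωB97M-V/def2-TZVP is the gap at M06-2X/def2-TZVP, to within 0.3 kcal/mol in eight cases of ten; a barrier by itself moves by 2.4 kcal/mol in the median, at least twice as far as a gap (0.2 kcal/mol); these numbers are on the change of level alone, not on how true either level is.

Here the gap moves by 0.1 kcal/mol, which is within the allowance of 0.3 kcal/mol; the pair's order holds: the methoxymethyl member has the lower barrier at M06-2X/def2-TZVP and at ωB97M-V/def2-TZVP.

How often such an estimate holds was counted on some computed cases of the class; for further cases it may hold less often.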